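Start at the reactant end of the path, with every bond as drawn on the left. The reaction as drawn is `CC(=O)/[CH:4]=[N+:1](/C)[CH2-:8].C/[CH:7]=[CH:5]/C=O>>CC(=O)[C@@H:4]1[N:1](C)[CH2:8][C@@H:5](C=O)[C@@H:7]1C`. The step drawn here, read from left to right, is a 1,3-dipolar cycloaddition of an azomethine ylide to an alkene.

The first partner is the ylide `[CH2-:8]/[N+:1](C)=[CH:4]\C(C)=O`. Its three-atom core runs C4, N1, C8. N1 carries the formal positive charge and a methyl group. C8 is a methylene end with the formal negative charge. C4 carries one hydrogen and an acetyl group, and the drawing puts a double bond between C4 and N1. The other partner is the alkene `C/[CH:7]=[CH:5]/C=O`. Its double bond joins C7, which carries a methyl group, to C5, which carries the formyl group.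

Reading across the arrow, two bonds must form: C4-C7 and C8-C5. C7-C5 and C4-N1 each drop to a single bond in the same step. The drawn result is `CC(=O)[C@H:4]1[C@@H:7](C)[C@H:5](C=O)[CH2:8][N:1]1C`, a five-membered ring of four carbons and one nitrogen. In it C4 holds the acetyl group, C5 the formyl group and C7 the methyl group, and N1 keeps its own methyl group. The shape of the transition state on this path is endo, with the formyl group as the reference group.

Two conventions come in at this point. Energies are given in electronic energy at B3LYP-D3(BJ)/def2-SVP in the gas phase and a barrier is counted from the complex of the two partners, unless something else is named. Throughout, by bond order is meant the Wiberg bond order in the IAO basis.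

The pairs of atoms to watch are C4 with C7 and C8 with C5. 3% of the way along the stretch of the path in which the bonds change, the electronic energy at B3LYP-D3(BJ)/def2-SVP in the gas phase lies 1.6 kcal/mol above the complex of the two partners; C4-C7 measures 2.71 Å (bond order 0.11), C8-C5 measures 2.79 Å (0.06).

Where does the transition state lie on the stretch in which C4-C7 and C8-C5 form? 41% of the stretch of the path in which the bonds change lies before the transition state.

How high is the barrier to making C4-C7 and C8-C5? The calculation finds a barrier of 6.0 kcal/mol in electronic energy above the complex of the two partners at B3LYP-D3(BJ)/def2-SVP in the gas phase, and a barrier of 7.1 kcal/mol in electronic energy above the complex of the two partners at ωB97M-V/def2-TZVP//B3LYP-D3(BJ)/def2-SVP in the gas phase.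

How far have C4-C7 and C8-C5 come at the transition state? Early or late is judged here by the bond orders: on average the two forming bonds have come 32% of their way at the transition state (early under 40%, late over 60%), which makes it early; the place on the way, in per cent of the stretch, is a second measure. The path has a single stage.

The distances to read at that place are those of C4-C7 and C8-C5 once more. 41% of the way along the stretch of the path in which the bonds change, the electronic energy at B3LYP-D3(BJ)/def2-SVP in the gas phase lies 6.0 kcal/mol above the complex of the two partners; C4-C7 measures 2.19 Å (bond order 0.40), C8-C5 measures 2.41 Å (0.25).

The point at 41% of that stretch is not the path's end: its energy stands 37.9 kcal/mol above the minimum at the product end of the path. The step comes with a -31.9 kcal/mol reaction energy in electronic energy between the minima at the two ends of the path at B3LYP-D3(BJ)/def2-SVP in the gas phase. For steps of this kind the more reliable ωB97M-V/def2-TZVP puts the reaction energy about 9 kcal/mol lower than B3LYP-D3(BJ)/def2-SVP does, which would make it about -41 kcal/mol for this step.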